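What can be trusted before any number arrives? Only the drawing. The furan `CO[c:2]1o[cH:3][cH:5][cH:6]1` carries its methoxy group on C2, which also holds the ring oxygen. C3 stands on the other side of that oxygen and bears a hydrogen. The aldehyde `Fc1cc(F)cc([CH:9]=[O:7])c1` has C9 bonded to O7, to a hydrogen and to a benzene ring with two fluorine atoms.

Which atoms join? The drawing allows two answers. One is `CO[c:2]1o[cH:3][cH:5][cH:6]1.Fc1cc(F)cc([CH:9]=[O:7])c1>>CO[C@@:2]12O[C@@H:3]([CH:5]=[CH:6]1)[C@H:9](c1cc(F)cc(F)c1)[O:7]2`, where C3-C9 forms and C2-O7 forms. The other is `CO[c:2]1o[cH:3][cH:5][cH:6]1.Fc1cc(F)cc([CH:9]=[O:7])c1>>CO[C@@:2]12O[C@@H:3]([CH:5]=[CH:6]1)[O:7][C@H:9]2c1cc(F)cc(F)c1`, where C2-C9 forms and C3-O7 forms. The first pair of paths goes by the name meta, the second by the name ortho, and each pair splits again into endo and exo with the same bonds forming. On the meta side C2 ends up bonded to three oxygen atoms. In all four products C5-C6 rises to a double bond, while C2-C6, C3-C5 and C9-O7 drop to single bonds. In every path the reacting atoms form a ring of six atoms at the transition state.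

What should one expect from the structures alone? The forecaster reasoned that the methoxy group on C2 would concentrate nucleophilic character on C3. The forecaster reasoned that the two fluorines would make C9 a keener electrophile. It reasoned that the meta paths would pair electrophile with nucleophile and that the ortho paths would fight that polarization. The forecaster expected that both ortho barriers would stand clearly above the meta barriers. The forecaster thought that an endo aryl group would stabilize the developing charge on the meta side. The forecaster expected that the endo meta path would have the lowest barrier and that the exo meta path would sit a bit above it. The forecaster expected that the exo ortho path would have a barrier below that of the endo ortho path and that the endo aryl group would press against the methoxy group on C2.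

The level is ωB97M-V/def2-TZVP//B3LYP-D3(BJ)/def2-SVP in the gas phase, the energies are given in electronic energy and a barrier is counted from the separated molecules, unless something else is named. Now the four barriers. The blind forecast that the barriers would rise in the order the endo meta path, the exo meta path, the exo ortho path and the endo ortho path holds as far as the calculation tells them apart: in rising order of the barrier in electronic energy above the separated molecules at ωB97M-V/def2-TZVP//B3LYP-D3(BJ)/def2-SVP in the gas phase: the endo meta path, 13.1 kcal/mol; the exo meta path, 14.8 kcal/mol; the endo ortho path, 23.1 kcal/mol, and the exo ortho path, 23.8 kcal/mol, about the same.

How wide is the split inside the meta pair? The endo meta path is favoured over the exo meta path, of the paths computed: the barrier in electronic energy above the separated molecules at ωB97M-V/def2-TZVP//B3LYP-D3(BJ)/def2-SVP in the gas phase of the endo meta path lies 1.7 kcal/mol below that of the exo meta path. And how far from the endo meta path do the ortho paths stand? The barrier in electronic energy above the separated molecules at ωB97M-V/def2-TZVP//B3LYP-D3(BJ)/def2-SVP in the gas phase of the endo ortho path lies 10.0 kcal/mol above that of the endo meta path. The barrier in electronic energy above the separated molecules at ωB97M-V/def2-TZVP//B3LYP-D3(BJ)/def2-SVP in the gas phase of the exo ortho path lies 10.7 kcal/mol above that of the endo meta path.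

A sceptic asks next what a second functional says about the meta pair. The exo meta path has a 14.2 kcal/mol barrier in electronic energy above the separated molecules at B3LYP-D3(BJ)/def2-SVP in the gas phase on the exo meta path. The endo meta path has a 12.2 kcal/mol barrier in electronic energy above the separated molecules at B3LYP-D3(BJ)/def2-SVP in the gas phase on the endo meta path.

What do the transition states look like, apart from their energies? Bond orders are Wiberg bond orders in the IAO basis and charges are IAO charges, at B3LYP-D3(BJ)/def2-SVP. Where on the path do they stand? The transition state is central in all four paths. Then the forming bonds, pair by pair. On average the two forming bonds stand at 50% of their change in bond order at the transition state of the exo meta path, and on average the two forming bonds stand at 50% of their change in bond order at the transition state of the endo meta path. On average the two forming bonds stand at 52% of their change in bond order at the transition state of the endo ortho path, and on average the two forming bonds stand at 54% of their change in bond order at the transition state of the exo ortho path.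

Those are averages, and an average can hide a difference between two bonds. Is either forming bond further along? At the transition state of the exo meta path, C3-C9 is further along than C2-O7, and at the transition state of the endo meta path, C3-C9 is further along than C2-O7. At the transition state of the exo ortho path, C2-C9 and C3-O7 are about equally far along. One scale sets all four paths side by side: in rising order of the synchronicity at the transition state: the endo meta path, 0.64, and the exo meta path, 0.67, about the same; the endo ortho path, 0.91; the exo ortho path, 0.98.

Where does the charge sit at these saddle points? Turning to the furan carbon with the methoxy group, the meta transition states show a charge of 0.49 e on C2 at the transition state of the exo meta path and a charge of 0.49 e on C2 at the transition state of the endo meta path. The ortho transition states show a charge of 0.35 e on C2 at the transition state of the exo ortho path and a charge of 0.35 e on C2 at the transition state of the endo ortho path. The aldehyde carbon comes next: in rising order of the charge on C9 at the transition state: the exo ortho path, 0.07 e, and the endo ortho path, 0.09 e, about the same; the endo meta path, 0.13 e, and the exo meta path, 0.13 e, about the same. Does the charge on C9 at the transition state go along with the barrier?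

Among the four paths, in every pair that differs in both, the lower barrier in electronic energy above the separated molecules at ωB97M-V/def2-TZVP//B3LYP-D3(BJ)/def2-SVP in the gas phase goes with the more positive charge on C9 at the transition state; in one further pair the barrier differs though that charge does not.

Now the aldehyde oxygen: in rising order of the charge on O7 at the transition state: the endo meta path, -0.55 e, and the exo meta path, -0.54 e, about the same; the endo ortho path, -0.46 e, and the exo ortho path, -0.45 e, about the same. Does the charge on O7 at the transition state go along with the barrier?

Among the four paths, in every pair that differs in both, the lower barrier in electronic energy above the separated molecules at ωB97M-V/def2-TZVP//B3LYP-D3(BJ)/def2-SVP in the gas phase goes with the more negative charge on O7 at the transition state; in one further pair the barrier differs though that charge does not.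

The two sides of the reaction remain, as separate relaxed molecules: in rising order of the reaction energy in electronic energy between the separate, relaxed molecules of the two sides at ωB97M-V/def2-TZVP//B3LYP-D3(BJ)/def2-SVP in the gas phase: the endo meta path, -5.1 kcal/mol, and the exo meta path, -4.7 kcal/mol, about the same; the endo ortho path, -1.4 kcal/mol; the exo ortho path, -0.1 kcal/mol. Does the reaction energy go along with the barrier?

Among the four paths, in every pair that differs in both, the lower barrier in electronic energy above the separated molecules at ωB97M-V/def2-TZVP//B3LYP-D3(BJ)/def2-SVP in the gas phase goes with the lower reaction energy between the separate, relaxed molecules of the two sides; in one further pair the barrier differs though the reaction energy does not.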